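Which bonds change when this ketone meets the iridium hydride? Here is the step, a fluorinated isoflavanone and an iridium hydride complex: `Fc1ccc2c(c1)[C:1](=[O:4])[C@@H](c1ccccc1)CO2.[IrH+:3]<-1<-2<-3<-4<-5([N:6](CC[NH2:5]5)S(C)(=O)=O)<-[c]5(C)[c]4([c-]3(C)[c]2(C)[c]15C)C>>Fc1ccc2c(c1)[C@@H:1]([OH:4])[C@@H](c1ccccc1)CO2.[Ir+:3]<-1<-2<-3<-45([NH:5]CC[N:6]5S(=O)(=O)C)<-[c]5(C)[c]4([c]1(C)[c]2([c-]35C)C)C`. As the drawing has it, C1-H3 and O4-H5 form, and Ir3-H3 and N5-H5 break. What happens here is the reduction of a carbonyl group by an iridium hydride and the amine bound beside it. In the ketone, C1 bears O4, belongs to an oxygen-containing ring fused to the fluorinated benzene ring, and stands beside the carbon that carries the phenyl group. What sits on the metal? The ligands of Ir3 at the start include pentamethylcyclopentadienyl and a mesylated ethylenediamine. H3 is bound to Ir3 as well, H5 rides on N5, and N6 carries the mesyl group. This is one step of the cycle, from a complex taken as formed. The whole is neutral, as the charges drawn on the metal and on its ring cancel. The source of coordinates and energies is a neural network potential, OrbMol v2. The two drawn molecules lie together as one complex at the start and at the end.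

The forecaster had the structures, the type of step, the method and a remark on the start, but no number. The forecaster reasoned that the pentamethylcyclopentadienyl ring and the neutral amine arm made the metal electron-rich and H3 strongly hydridic. It judged that the mesyl group on N6 withdrew some density, yet made the proton on N5 more acidic and helped the amido product by sharing charge across the chelate. It took the ketone for a moderate acceptor, dulled by conjugation with an aryl ring carrying a donating ether oxygen and slightly hindered by the neighbouring phenyl-bearing carbon. It expected a modest barrier, reasoning that the start was a bound minimum with H5 already hydrogen-bonded to O4. It pictured a concerted but uneven path, with the hydride moving first and the proton following easily. It reasoned that the lost conjugation and the surrendered metal hydride bond would cost energy, and that the new alcohol and its hydrogen bond to N5 would repay much of this, leaving the step slightly uphill. It then placed the saddle point at or slightly past the middle, with H3 still well short of a finished bond to C1 and only modestly further from Ir3.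

Where does H3 go? Ir3-H3 is 1.60 Å before the step and 1.94 Å at the saddle. C1-H3 is 1.23 Å at the transition state and 1.10 Å after the step. At the transition state the hydride lies nearer to carbon than to the metal but still bridges both, and the proton is on the move. And H5? N5-H5 is 1.02 Å before the step and 1.14 Å at the saddle point. After the step O4-H5 reads 0.99 Å. No length is given for O4-H5 in the transition structure, where the method is less sure. The angle N5-H5-O4 measures 166° at the saddle. What happens to the carbonyl group itself? O4-C1 goes from 1.22 Å before the step to 1.32 Å at the saddle point and to 1.40 Å after the step. And the nitrogens on the metal? At the transition state Ir3-N5 reads 2.09 Å; it is 2.15 Å before the step and 2.00 Å after the step, and Ir3-N6 runs from 2.11 Å before the step to 2.06 Å in the transition structure and to 2.00 Å after the step. The aromatic ring on C1 points away from the ring ligand of Ir3, and the opposite arrangement was not computed.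

What does the whole passage cost in energy? OrbMol v2 imitates ωB97M-V/def2-TZVPD; a small network taught at that level on similar steps corrected the electronic energies. The electronic energies include no zero-point energy, while a hydrogen moves in this step. The zero is the starting form, in gas-phase electronic energy. The path from start to end crosses a 22.7 kcal/mol barrier. One conformer and arrangement of the partners was followed, and a lower one is not ruled out. Counted from the start, the final form is 6.0 kcal/mol higher.

How did the forecast fare? On the barrier the forecaster said 9.5 kcal/mol, which is 13.2 kcal/mol too low. The forecast of 4.0 kcal/mol for the end minus the start turned out 2.0 kcal/mol too low. The forecast of 1.50 Å for C1-H3 at the saddle point turned out 0.27 Å too long, and the guess of 1.73 Å for Ir3-H3 at the transition state proved 0.21 Å too short.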